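Problem. Take the rearrangement `C[NH:9][C:1](=[O:4])[CH:8]=O>>C[NH:9][C-:1]=[O+:4][CH:8]=O`, treated at B3LYP-D3(BJ)/def2-SVP in the gas phase. What is the barrier, as electronic energy counted from the minimum at the reactant end of the path? And how long is each forming or breaking bond at the transition state?

Solution. What do the drawn structures settle? In `C[NH:9][C:1](=[O:4])[CH:8]=O` the formyl carbon C8 is bonded to the amide carbon C1. In `C[NH:9][C-:1]=[O+:4][CH:8]=O` C8 is bonded to O4, and C1 carries a formal negative charge beside a positive O4. So O4-C8 forms and C1-C8 breaks, and C1, O4 and C8 make a ring of three atoms at the saddle point.

Is there an intermediate on the way? At this level the path runs in one stage. Does the saddle point belong to this shift? The calculation gives a single imaginary frequency of 383i cm-1; within it O4-C8 makes up 49% of the motion in the imaginary mode, and C1-C8 makes up 51% of the motion in the imaginary mode. Where along the path does it lie? By the bond orders, the transition state is central. What does the product cost? This level gives a reaction energy of 36.6 kcal/mol in electronic energy between the minima at the two ends of the path. What remains is the climb and the two distances.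

To sum up, the barrier is 56.2 kcal/mol in electronic energy, counted from the reactant, at B3LYP-D3(BJ)/def2-SVP in the gas phase. At the saddle point O4-C8 is 1.57 Å and C1-C8 is 1.77 Å.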